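Take the reaction as drawn and look at what sits on or next to the reacting atoms: `[NH:8]=[NH+:2][NH-:6].[CH2:3]=[CH2:1]>>[NH:8]1[NH:2][NH:6][CH2:1][CH2:3]1`. As drawn, from left to right, this step is a 1,3-dipolar cycloaddition of an azimine to an alkene. What does the left side hold? You have an open chain of three nitrogens, N8, N2 and N6, each bearing one hydrogen. N8 is doubly bonded to N2, N2 carries the formal plus charge, and N6, singly bonded to N2, carries the formal minus charge. The partner is ethene, whose two methylene ends, C3 and C1, are joined by a double bond and carry only hydrogens. Which bonds change? N8-C3 forms and N6-C1 forms. N8-N2 drops to a single bond, and C3-C1 drops to a single bond. What is new in the product? A neutral ring of three nitrogens and two carbons, in which N8 and N6 each bear one hydrogen and two ring bonds, and C3 and C1 each bear two hydrogens and two ring bonds. In this class two molecules meet at the saddle point; its barriers here are measured from the separated molecules, at B3LYP-D3(BJ)/def2-SVP, gas phase, on that level's own geometries and harmonic frequencies. The zero-point energy is the vibrational energy left at absolute zero; the saddle point's share less the starting point's is added to the electronic barrier. This step's barrier is 11.6 kcal/mol in electronic energy and 14.0 kcal/mol with zero-point energy: a correction of +2.4 kcal/mol. Four in five of 198 counted steps of the class show a correction from +1.2 kcal/mol to +2.0 kcal/mol, median +1.6 kcal/mol; this step's correction lies over that range. A margin of 0.4 kcal/mol around the electronic barrier plus 1.6 kcal/mol took in at least four in five of these steps: keep it for a further step. 11.6 kcal/mol plus 1.6 kcal/mol makes 13.2 kcal/mol; computed: 14.0 kcal/mol; the gap, 0.8 kcal/mol, lies outside the margin.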